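`N#Cc1ccc(-c2cccc([C:5]3=[CH:2][C:1](=[O:7])[C:9](=[O:3])[O:8]3)c2)cc1`

Read from the drawing, C5 carries an aryl group, C2 a single hydrogen, and C1 and C9 each a carbonyl oxygen, O7 and O3: `N#Cc1ccc(-c2cccc([C:5]3=[CH:2][C:1](=[O:7])[C:9](=[O:3])[O:8]3)c2)cc1>>N#Cc1ccc(-c2cccc([C:5]([CH:2]=[C:1]=[O:7])=[O:8])c2)cc1.[C-:9]#[O+:3]`.

As drawn, from left to right, this step is a loss of carbon monoxide from a furan-2,3-dione to an alpha-oxoketene.

What is the reactant? Its ring has five atoms: C5, C2, C1, C9 and O8. C5 and C2 share the double bond between the ring's carbons. C1 and C9 are neighbouring carbonyl carbons. O8 is joined by single bonds to C5 and to C9, and it closes the ring.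

What sits around the two carbonyl carbons? C1 has three neighbours: C2, C9 and O7. C9 also has three: C1, O3 and O8. Neither bears a hydrogen.

What is the aryl group on C5? It is a benzene ring. Meta to C5 it bears a second benzene ring, and that ring has a cyano group para to the link between the two. The atoms of these rings and of the cyano group carry no labels, and none of their bonds changes between the two sides of the arrow.

Which bonds break? Two of them: O8-C9 and C9-C1. These are the two bonds that hold C9 in the ring, so the ring opens and C9 departs with O3. The left side of the arrow holds one molecule, the right side two.

Which bonds change their order as drawn? O8-C5 rises to a double bond. C2-C5 drops to a single bond. C1-C2 rises to a double bond. C9-O3 rises to a triple bond.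

What is new in the products? C1 now bears two double bonds, to C2 and to O7, and C5 is a carbonyl carbon that holds the aryl group. The small product is drawn with a negative charge on C9 and a positive charge on O3.

In this class one molecule passes through the saddle point; level, geometries and harmonic frequencies: B3LYP-D3(BJ)/def2-SVP; an ideal gas, 298.15 K, 1 atm; barriers count from the reactant at its lowest located minimum. Added here are the changes in zero-point energy and thermal enthalpy and the entropy term, which is minus the temperature times the change in entropy. This reaction's barrier: 28.0 kcal/mol in electronic energy, 23.9 kcal/mol in free energy; the correction is -4.1 kcal/mol. The entropy term alone comes to -2.0 kcal/mol: a single molecule keeps its translation and nearly all its rotation on the way to the saddle point. Four in five of 313 counted reactions of the class show a correction from -4.5 kcal/mol to -3.2 kcal/mol, median -4.0 kcal/mol; here it lies inside that range. What to try on a further reaction of the class: take off 4.0 kcal/mol, allow a margin of 0.8 kcal/mol; at least four cases in five stayed inside that. 28.0 kcal/mol less 4.0 kcal/mol leaves 24.0 kcal/mol; computed: 23.9 kcal/mol; the gap, 0.1 kcal/mol, lies inside the margin.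

How often such an estimate holds was counted on some computed cases of the class; for further cases it may hold less often.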